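Bonds to make and break, by label, in `C[O:9]/[C:7](C)=N\[CH:8]=[C:4](/C)O>>C[O:9][C:4](C)(O)[CH:8]1N=[C:7]1C`: C7-C8 and C4-O9 to make, C7-O9 to break. The class of this step gathers steps that start from one molecule, drawn from a public data set and recomputed alike, in each of which, as here, a carbon-carbon bond forms, a carbon-oxygen bond forms, a carbon-oxygen bond breaks and a carbon-carbon double bond becomes a single bond. For the class it counts which bonds change and which of them share an atom, nothing else in the molecule; no member has more than 10 non-hydrogen atoms.

Reactant first. It is an open chain in which a nitrogen links two double bonds: C7 is double-bonded to the nitrogen, the nitrogen is singly bonded to C8, and C8 is double-bonded to C4. C7 carries a methyl group and a methoxy group, attached through O9. C8 carries one hydrogen. C4 carries a methyl group and a hydroxyl group, so the C8 and C4 end of the chain is an enol.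

Now the changes. O9 swaps carbons, with its methyl still on it: C7-O9 breaks and C4-O9 is the new bond on the far end of the chain. C7-C8 forms between the two carbons flanking the nitrogen, and C4-C8 drops to a single bond. At the saddle point the reacting atoms C7, C8, C4 and O9 form a ring of four atoms.

New in the product is a three-membered ring of C7, C8 and the nitrogen, with C4 hanging off C8 as a substituent. C4 now bears the methoxy group next to its hydroxyl and methyl groups, a hemiketal carbon.

The geometries come from B3LYP-D3(BJ)/def2-SVP; the barriers, electronic energies in the gas phase, count from the minimum at the reactant end of the path. Between M06-2X/def2-TZVP and ωB97M-V/def2-TZVP this step's barrier moves by -2.5 kcal/mol: from 74.1 kcal/mol to 71.6 kcal/mol. The class's own record, 125 steps computed alike: a median move of -2.7 kcal/mol, eight of ten from -3.8 kcal/mol to -1.8 kcal/mol: this step lies inside that span. What carries over to a next step computed alike is the barrier at M06-2X/def2-TZVP plus the class's median, with an allowance of 1.1 kcal/mol, as an estimate of the barrier at ωB97M-V/def2-TZVP: the sum lay that near in eight of ten or more of the steps counted. This step itself: 74.1 kcal/mol at M06-2X/def2-TZVP against 71.6 kcal/mol at ωB97M-V/def2-TZVP, 2.5 kcal/mol apart; with the median added 71.4 kcal/mol, 0.2 kcal/mol apart: within the allowance. The 125 steps counted include this step.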